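I begin with the drawing: `CCC[C@@H:1]1[CH2:4][CH:9]=[N:5]1>>CCC/[CH:1]=[N:5]/[CH:9]=[CH2:4]`. A propyl chain sits on C1, and C1 is a stereocentre. C1 is bonded to C4 and to N5. C4 is a methylene carbon. C9 carries one hydrogen and sits between C4 and N5, with a double bond to N5. The ring as drawn has four atoms. On the right I see an open chain, with the propyl chain still on C1. As drawn, from left to right, this step is a four-electron ring opening of a 1-azetine.

I write the changes down. C4-C1 breaks. C4-C9 rises to a double bond. N5-C1 rises to a double bond. C9-N5 drops to a single bond.

Now my questions. How high is the saddle point of this step? What happens to that number when I go from one kind of energy to the next? What happens when I keep the geometries and swap the level? And where does the step end, measured from the reactant?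

I need a convention before any number. Energies are given in electronic energy at ωB97M-V/def2-TZVP//B3LYP-D3(BJ)/def2-SVP in the gas phase, unless something else is named, and a barrier is counted from the reactant at its lowest located minimum. The calculation finds a barrier in electronic energy above the reactant at its lowest located minimum at ωB97M-V/def2-TZVP//B3LYP-D3(BJ)/def2-SVP in the gas phase that comes to 34.0 kcal/mol. That is my starting number, and I commit to it.

Now I walk through the kinds of energy. Zero-point energy comes in here, and I note a barrier in electronic energy with zero-point energy above the reactant at its lowest located minimum at ωB97M-V/def2-TZVP//B3LYP-D3(BJ)/def2-SVP in the gas phase that comes to 32.1 kcal/mol. Enthalpy is next, and I write down a barrier in enthalpy above the reactant at its lowest located minimum at ωB97M-V/def2-TZVP//B3LYP-D3(BJ)/def2-SVP in the gas phase that comes to 32.2 kcal/mol. The free energy of activation is the Gibbs energy of the saddle point minus that of the reactant, at a chosen temperature and standard state. With harmonic vibrations the calculation has a barrier in free energy (harmonic, 1 atm) above the reactant at its lowest located minimum at ωB97M-V/def2-TZVP//B3LYP-D3(BJ)/def2-SVP in the gas phase that comes to 31.7 kcal/mol. The low modes are next, and with them I take a barrier in free energy (low modes after Grimme, 1 atm) above the reactant at its lowest located minimum at ωB97M-V/def2-TZVP//B3LYP-D3(BJ)/def2-SVP in the gas phase that comes to 32.0 kcal/mol. The standard state closes this walk. With the harmonic treatment I have a barrier in free energy (harmonic, 1 M) above the reactant at its lowest located minimum at ωB97M-V/def2-TZVP//B3LYP-D3(BJ)/def2-SVP in the gas phase that comes to 31.7 kcal/mol. With the low modes I have a barrier in free energy (low modes after Grimme, 1 M) above the reactant at its lowest located minimum at ωB97M-V/def2-TZVP//B3LYP-D3(BJ)/def2-SVP in the gas phase that comes to 32.0 kcal/mol.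

So much for the kind of energy. I turn to the level and hold the structures still. Keeping the structures of the saddle point and of the minima on both sides as B3LYP-D3(BJ)/def2-SVP gave them, the barrier in electronic energy above the reactant at its lowest located minimum in the gas phase is 31.6 kcal/mol at B3LYP-D3(BJ)/def2-SVP, 36.0 kcal/mol at M06-2X/6-31G(d), 34.4 kcal/mol at PBE0-D3(BJ)/def2-SVP, 35.0 kcal/mol at ωB97X-D/6-311+G(d,p) and 34.0 kcal/mol at ωB97M-V/def2-TZVP.

I take each shift against the geometry's own level, one at a time. In electronic energy in the gas phase, the change from B3LYP-D3(BJ)/def2-SVP to M06-2X/6-31G(d)//B3LYP-D3(BJ)/def2-SVP raises the barrier, counted from the reactant at its lowest located minimum, by 4.4 kcal/mol. I move on to the next one. In electronic energy in the gas phase, the change from B3LYP-D3(BJ)/def2-SVP to PBE0-D3(BJ)/def2-SVP//B3LYP-D3(BJ)/def2-SVP raises the barrier, counted from the reactant at its lowest located minimum, by 2.8 kcal/mol. One shift remains. In electronic energy in the gas phase, the change from B3LYP-D3(BJ)/def2-SVP to ωB97X-D/6-311+G(d,p)//B3LYP-D3(BJ)/def2-SVP raises the barrier, counted from the reactant at its lowest located minimum, by 3.4 kcal/mol.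

That leaves my final question, where the step leads. The step has a reaction energy of -8.6 kcal/mol in electronic energy between the minima at the two ends of the path at B3LYP-D3(BJ)/def2-SVP in the gas phase. The step reaches a reaction energy of -4.6 kcal/mol in electronic energy between the minima at the two ends of the path at ωB97M-V/def2-TZVP//B3LYP-D3(BJ)/def2-SVP in the gas phase.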